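Notes on this step, for later. The forecaster could see the structures, the bonds that change, the level, the medium and what was asked; it could see no number from the calculation.

The step as drawn is `CN(C)C(=O)[CH:2]=[N+:8]=[N-:4].C[C:1]#[C:3]c1ccoc1>>CN(C)C(=O)[C@H:2]1[N:8]=[N:4][C:3](c2ccoc2)=[C:1]1C`. As drawn, from left to right, this step is a 1,3-dipolar cycloaddition of a diazo compound to an alkyne. Partner A is `CN(C)C(=O)[CH:2]=[N+:8]=[N-:4]`, which bears C2, N4 and N8, and partner B is `C[C:1]#[C:3]c1ccoc1`, which bears C1 and C3.

Reading the drawing: C2 carries the dimethylamide group and a hydrogen. C2 is joined to N8, and N8 is joined to the terminal N4. On the other partner, C1 carries a methyl group and C3 carries the furan ring, with a triple bond between them. Two new bonds form, C2-C1 and N4-C3. The product holds a ring of five atoms. C2-N8 drops to a single bond, and C1-C3 is drawn double in the product.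

The forecaster reasoned that C2 would be the nucleophilic end of the dipole, damped by the neighbouring amide. It expected the attack of C2 to land on C1, with positive character developing on C3 next to the furan ring, but it had this polarity backwards: nucleophilic attack on C1 would build negative character on C3. N4 would then close onto C3. The forecaster reasoned that the two ends of the dipole differ strongly in character, so N4-C3 should trail C2-C1 at the transition state. Both forming bonds should still be long there, and the ring should be far from closed, so the transition state should be early. The barrier should carry the electronic cost of a damped dipole meeting a mildly polarized alkyne, and the loss of translational and rotational entropy should add heavily on top.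

Now the calculation. The path has a single stage. The saddle point carries a single imaginary frequency of 449i cm-1.

The optimised structure has a C2-C1 distance of 2.22 Å at the transition state. The forecast of 2.20 Å for C2-C1 came out 0.02 Å too short, which counts as a hit. On the nitrogen side the saddle point has an N4-C3 distance of 2.34 Å. The forecast of 2.60 Å for N4-C3 came out 0.26 Å too long. For scale, the path ends with a C2-C1 distance of 1.50 Å at the product end of the path and an N4-C3 distance of 1.43 Å.

By bond order is meant the Wiberg bond order in the IAO basis, by charge the IAO charge, at B3LYP-D3(BJ)/def2-SVP. How far have the forming bonds come? The calculation finds a bond order of 0.31 for C2-C1 at the transition state and a bond order of 0.26 for N4-C3. The saddle point has a bond order of 1.27 for C2-N8, a bond order of 2.40 for C1-C3 and a bond order of 2.29 for N8-N4. C2-C1 has made 31% of its change in bond order, and N4-C3 has made 23% of its change in bond order. On average the two forming bonds stand at 27% of their change in bond order. The blind forecast that the transition state would be early holds: the transition state is early.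

Turning to energies, the setting, unless another is named: free energy (low modes after Grimme, 1 atm), ωB97M-V/def2-TZVP//B3LYP-D3(BJ)/def2-SVP, the gas phase, with a barrier measured from the separated molecules. In the frontier orbitals, the gap from the HOMO of partner B to the LUMO of partner A at B3LYP-D3(BJ)/def2-SVP, 4.1 eV, is smaller than the gap from the HOMO of partner A to the LUMO of partner B at B3LYP-D3(BJ)/def2-SVP, 6.2 eV. Bending the partners into shape has its price: the electronic distortion energy of partner A at B3LYP-D3(BJ)/def2-SVP in the gas phase, 21.9 kcal/mol, is larger than that of partner B, 13.3 kcal/mol. Against that price the calculation places an electronic interaction energy of -17.7 kcal/mol between the two distorted partners at the transition state at B3LYP-D3(BJ)/def2-SVP in the gas phase. Still in electronic energy, the saddle point comes with a barrier of 17.4 kcal/mol at B3LYP-D3(BJ)/def2-SVP in the gas phase, in electronic energy, above the separated molecules. The whole step comes with a -30.9 kcal/mol reaction energy at ωB97M-V/def2-TZVP//B3LYP-D3(BJ)/def2-SVP in the gas phase, in free energy (low modes after Grimme, 1 atm), between the separate, relaxed molecules of the two sides.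

Now the free-energy climb. Level after level on the same structures (the saddle point and the minima on both sides, from B3LYP-D3(BJ)/def2-SVP), the barrier in free energy (low modes after Grimme, 1 atm) above the separated molecules in the gas phase reads 33.1 kcal/mol at B3LYP-D3(BJ)/def2-SVP, 31.0 kcal/mol at B3LYP-D3(BJ)/6-31G(d), 35.8 kcal/mol at PBE0-D3(BJ)/def2-TZVP, 40.5 kcal/mol at ωB97X-D/def2-TZVP and 38.1 kcal/mol at ωB97M-V/def2-TZVP. The blind forecast of 27.0 kcal/mol for the barrier in free energy (low modes after Grimme, 1 atm) above the separated molecules at ωB97M-V/def2-TZVP//B3LYP-D3(BJ)/def2-SVP in the gas phase came out 11.1 kcal/mol too low.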